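`C=C/[CH:2]=[N+:6](/C)[O-:7].FC(F)(F)C[C:3]#[CH:5]`

The ring in which the bonds change has five atoms, C2, N6 and O7 of the nitrone and C3 and C5 of the alkyne, in this reaction: `C=C/[CH:2]=[N+:6](/C)[O-:7].FC(F)(F)C[C:3]#[CH:5]>>C=C[C@@H:2]1[N:6](C)[O:7][CH:5]=[C:3]1CC(F)(F)F`. The nitrone's C2 is a carbon with one hydrogen, double-bonded to N6, and it also carries a vinyl group. N6 has the positive charge and a methyl group, and O7, joined to N6, has the negative charge. The alkyne is a terminal one: C5 is the end carbon with its hydrogen, and C3 carries a methylene group that in turn bears a trifluoromethyl group. Two bonds form: the carbon end of the nitrone joins the inner alkyne carbon in the new bond C2-C3, and the oxygen end joins the terminal carbon in the new bond O7-C5. C2-N6 drops to a single bond, and C3-C5 drops to a double bond. The product holds a new ring of five atoms with no formal charges: C2 is now a saturated carbon bearing C3, N6, hydrogen and the vinyl group, and C5 now bears O7 and its hydrogen.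

This reaction's class has a card (the numbers of one class's reactions, counted together), which rests on 39 reactions of our own computing; each is, as drawn, a 1,3-dipolar cycloaddition of a nitrone to an alkyne; without exception they pair a nitrone with a terminal alkyne; for each the path counted is the one that bonds the substituted carbon of the alkyne to the carbon end of the dipole. A barrier counts from the separated molecules; all energies are electronic, at ωB97M-V/def2-TZVP//B3LYP-D3(BJ)/def2-SVP in the gas phase. 11.8 kcal/mol is the card's median barrier, and 9.1 kcal/mol to 13.7 kcal/mol holds eight of ten of its barriers. With each member left out in turn, the median of the others misses its barrier by 1.8 kcal/mol on the mean and comes within two kcal/mol for 62% of them. For this reaction the estimate, the median of the other members, is 11.6 kcal/mol. This reaction's own calculation finds a barrier of 12.8 kcal/mol. The range of eight in ten of the card's barriers has this one inside it. At 1.2 kcal/mol too low, the estimate's miss is smaller than the card's mean error of 1.8 kcal/mol. At the saddle point, eight of ten of the card's reactions show C2-C3 at 2.16 Å to 2.26 Å; estimate 2.22 Å, calculation 2.27 Å; eight of ten of the card's reactions show O7-C5 at 1.98 Å to 2.12 Å; estimate 2.08 Å, calculation 1.97 Å.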